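Let's begin with what the forecaster could and could not see. It could not see a single number of the calculation: no energy, no distance, no charge. What it could see were the structures, the bonds that change, the level, the medium and the question asked. Here is the step as it was drawn: `C[Si](C)(C)C/[CH:2]=[CH:9]\[O:6][CH2:3][C:4]#[CH:8]>>C[Si](C)(C)C[C@@H:2]([CH:8]=[C:4]=[CH2:3])[CH:9]=[O:6]`.

The step drawn here, read from left to right, is a propargyl Claisen-type [3,3]-sigmatropic rearrangement to an allene.

Read the left side with me. O6 sits between C9 and C3. C9 is doubly bonded to C2, and C2 carries the trimethylsilylmethyl group. C3 is a methylene joined to C4, and C4 is triply bonded to the terminal carbon C8. What has to change? C2-C8 forms and O6-C3 breaks. C9-O6 rises to a double bond while C2-C9 drops to a single bond. At the other end, C3-C4 rises to a double bond and C4-C8 drops to a double bond. On the right you therefore have an aldehyde at C9 and an allene running from C8 through C4 to C3. At the transition state the reacting atoms form a ring of six atoms.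

So what barrier would you guess from the drawing alone? The forecaster reasoned that the silylmethyl group on C2 should lower the barrier slightly. It thought the alkyne unit would be less flexible than an allyl fragment and would push the barrier up. The forecaster inferred its barrier figure from those two points.

And the lengths? The forecaster reasoned that the weak ether bond would put the breaking O6-C3 somewhat further along than the forming C2-C8. The forecaster pictured the bond forming as moderately advanced and the bond breaking as partial. It judged that the pull toward the carbonyl product would do little to shift the transition state, and it concluded that the transition state would be central.

Now turn to the calculation, and first fix the convention. Unless something else is named, an energy here is an electronic energy at ωB97M-V/def2-TZVP on geometries from B3LYP-D3(BJ)/def2-SVP in the gas phase, and a barrier is counted from the minimum at the reactant end of the path.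

How high is the climb, then? The calculation gives a barrier in electronic energy above the minimum at the reactant end of the path at ωB97M-V/def2-TZVP//B3LYP-D3(BJ)/def2-SVP in the gas phase that comes to 32.7 kcal/mol. The blind forecast of 28.0 kcal/mol for the barrier in electronic energy above the minimum at the reactant end of the path at ωB97M-V/def2-TZVP//B3LYP-D3(BJ)/def2-SVP in the gas phase was 4.7 kcal/mol too low. Across the whole step you get a -20.2 kcal/mol reaction energy in electronic energy between the minima at the two ends of the path at ωB97M-V/def2-TZVP//B3LYP-D3(BJ)/def2-SVP in the gas phase.

Next, the geometry, and take the breaking bond to begin with. The path opens with an O6-C3 distance of 1.41 Å at the reactant end of the path and reaches an O6-C3 distance of 1.86 Å at the transition state. The forecast of 1.95 Å for O6-C3 was 0.09 Å too long, which counts as a hit.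

What about the bond being made? The optimised saddle point has a C2-C8 distance of 2.32 Å. The forecast of 2.25 Å for C2-C8 was 0.07 Å too short, which counts as a hit. Carry on along the path and you arrive at a C2-C8 distance of 1.52 Å at the product end of the path.

Distances are one measure, and bond orders are another. Before you use them, note that the charges are IAO charges and the bond orders are of Wiberg's kind, in the IAO basis, at B3LYP-D3(BJ)/def2-SVP. The saddle point carries a bond order of 0.27 for C2-C8 at the transition state and a bond order of 0.48 for O6-C3. On the C9 side of the ring sit a bond order of 1.36 for C9-O6 and a bond order of 1.48 for C2-C9. On the C4 side sit a bond order of 1.38 for C3-C4 and a bond order of 2.47 for C4-C8.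

What do the two atoms of the breaking bond carry? The path opens with -0.34 e on O6 at the reactant end of the path and comes to -0.41 e on O6 at the transition state. Its partner atom goes from -0.04 e on C3 at the reactant end of the path to -0.14 e on C3 at the transition state.

So how far along is each bond at the saddle point? C2-C8 stands at 28% of its change in bond order, and O6-C3 stands at 49% of its change in bond order. On average the two forming and breaking bonds stand at 39% of their change in bond order. At the transition state, C2-C8 is less advanced than O6-C3. The path has a single stage. The blind forecast that the transition state would be central does not hold: the transition state is early.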